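In `FC(F)(F)c1ccc([C:6]#[N+:3][N-:8][C:1](c2ccccc2)=[O:7])cc1>>FC(F)(F)c1ccc(-[c:6]2[o:7][c:1](-c3ccccc3)[n:8][n:3]2)cc1`, which bonds have to change, and how high is the barrier of this step?

C6-O7 is the one bond to be made, and no bond has to be broken outright; everything else is a change of order. C6-N3 drops to a double bond. C1-O7 drops to a single bond. N8-C1 rises to a double bond.

To see how these fit into one structure, walk along the reactant `[O:7]=[C:1]([N-:8][N+:3]#[C:6]c1ccc(C(F)(F)F)cc1)c1ccccc1`: you meet C6, N3, N8, C1 and O7 in a row. C6 is triple-bonded to N3, N3 bears the formal plus charge, N8 bears the formal minus charge, and C1 is double-bonded to O7. This is a nitrile imine with an acyl group on N8. The two ends of the row, C6 and O7, belong to one molecule, so the row closes on itself and no second partner is involved. The row holds no hydrogen atom, so none has to move.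

Now count neighbours. C6 starts with two, N3 and a ring carbon, and ends with three, O7 being the new one. O7 starts with one, C1, and ends with two. C1 keeps three, and N3 and N8 keep two each.

The product `FC(F)(F)c1ccc(-c2nnc(-c3ccccc3)o2)cc1` carries a five-membered ring of two carbons, two nitrogens and one oxygen, and it bears no formal charge. The four bond changes belong to the same step, and one saddle point lies between the two structures.

No structure was relaxed in a solvent: each number there rests on single points at the gas-phase geometries and is set against the gas phase; energies are electronic, at B3LYP-D3(BJ)/def2-SVP, the barrier counted from the minimum at the reactant end of the path; 0.5 kcal/mol or less counts as about the same. For this ring closure the calculation finds a barrier of 6.3 kcal/mol in the gas phase. With the conductor-like model, acetonitrile raises the barrier by 1.7 kcal/mol; toluene raises it by 0.9 kcal/mol. C6 carries the phenyl ring with the trifluoromethyl group in the para position. With SMD, acetonitrile raises the barrier by 1.9 kcal/mol; toluene raises it by 1.5 kcal/mol. C1 carries the unsubstituted phenyl ring. The two continuum models part most for toluene: SMD gives a barrier 0.6 kcal/mol higher than the conductor-like model. The charges are IAO charges. The labelled atoms are the carbons C1 and C6, the nitrogens N3 and N8, and the oxygen O7, and the bonds that change at them are C6-O7, which forms, and N8-C1, C6-N3 and C1-O7, whose orders change. Signs aside, the labelled atoms bear about as much charge at the transition state as at the reactant end of the path. Take 100 steps computed alike whose labelled atoms bear about as much charge, signs aside, at the transition state: acetonitrile in the conductor-like model lowers the barrier in 46 of them, leaves it about the same in 36 and raises it in 18; this step is among the 18 with the higher barrier; in SMD acetonitrile raises this step's barrier.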